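`C[S@:8](=[O:1])[S:7][CH:3](c1ccco1)c1ccco1>>C[S:8][OH:1].c1coc([C:3](c2ccco2)=[S:7])c1`

`CC(=O)OC[CH:3](COC(C)=O)[S:7][S@@:8](C)=[O:1]>>CC(=O)OC[C:3](COC(C)=O)=[S:7].C[S:8][OH:1]`

Read from left to right, both reactions drawn here are of one class: each is a syn elimination of a thiosulfinate over five centres, giving a thiocarbonyl compound and a sulfenic acid.

The single change between the two structures stands on C3: in the 2-furyl member this carbon bears two 2-furyl rings, in the acetoxymethyl member two acetoxymethyl groups. Each 2-furyl ring is attached to C3 through its carbon next to the ring oxygen. Each acetoxymethyl group is attached to C3 through its methylene carbon, which bears the acetate oxygen. The rest of the two reactants is the same. C3 also holds the hydrogen H3 and the sulfur S7. S7 is joined to a second sulfur, S8, and S8 carries a methyl group and the oxygen O1, drawn with a double bond to S8.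

In both reactions O1 takes H3 from C3: the H3-O1 bond forms, while H3-C3 and S7-S8 break. C3-S7 rises to a double bond, and S8-O1 drops to a single bond. The atoms H3, C3, S7, S8 and O1 make up the ring of five atoms at the transition state. The changed groups sit directly on C3, an atom of that ring, and none of their own bonds forms or breaks.

Each reaction gives two products. One is common to both: the sulfenic acid in which S8 bears the methyl group and O1, and O1 bears the former H3. The other is the thiocarbonyl compound, which keeps the two 2-furyl rings in the 2-furyl member and the two acetoxymethyl groups in the acetoxymethyl member.

The barriers are told at B3LYP-D3(BJ)/def2-SVP, in the gas phase, all of them; the two barriers have one kind of zero: the reactant at its lowest located minimum; two barriers that lie 1.0 kcal/mol or less apart count as too close to call; both kinds of energy are asked on one set of geometries, optimised at B3LYP-D3(BJ)/def2-SVP, with the harmonic frequencies from there; to get the zero-point-corrected energy, the harmonic vibrations' zero-point energy is added to the electronic energy. The barriers in electronic energy are 11.2 kcal/mol for the 2-furyl member and 15.0 kcal/mol for the acetoxymethyl member; the gap is 3.8 kcal/mol, and the lower barrier is the 2-furyl member's. For the 2-furyl member the barrier in the zero-point-corrected energy is 7.8 kcal/mol, for the acetoxymethyl member it is 10.9 kcal/mol, a gap of 3.1 kcal/mol with the 2-furyl member as the lower. With the change of the kind of energy the 2-furyl member's barrier moves by -3.4 kcal/mol and the acetoxymethyl member's by -4.1 kcal/mol; the acetoxymethyl member's barrier less the 2-furyl member's makes a gap of +3.8 kcal/mol before the change and of +3.1 kcal/mol after, a move of 0.7 kcal/mol. Among 64 counted pairs that 51 reactions of the class form, by size, the median move is 3.5 kcal/mol for a barrier and 0.1 kcal/mol for a gap, and eight gaps of ten move by 0.2 kcal/mol or less; 32 of the pairs have a gap that is called in electronic energy: in the zero-point-corrected energy the order is kept in 30 of these, turned round in none and too close to call in 2; this pair is among those counted. If a further pair of this class is in question, the gap in electronic energy stands for the gap in the zero-point-corrected energy, give or take 0.2 kcal/mol in eight cases of ten; a single barrier is another matter: its median move, 3.5 kcal/mol, is at least twice the gap's, 0.1 kcal/mol; none of these numbers says how accurate the harmonic treatment is. This pair's own move of the gap, 0.7 kcal/mol, lies beyond the 0.2 kcal/mol of eight in ten; the pair's order holds: the 2-furyl member has the lower barrier in electronic energy and in the zero-point-corrected energy.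

How often such an estimate holds was counted on some computed cases of the class; for further cases it may hold less often.

A basis as small as def2-SVP describes oxidised sulfur poorly. With the geometries unchanged, a better level, ωB97M-V/def2-TZVP, gives electronic barriers of 23.4 kcal/mol for the 2-furyl member and 25.0 kcal/mol for the acetoxymethyl member. With zero-point energy, by the same corrections as above, they become 20.0 kcal/mol for the 2-furyl member and 20.9 kcal/mol for the acetoxymethyl member, so there the two barriers are too close to rank.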